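The forecaster thought first of a carbene on seeing `[H]/[O+]=[C-:5]\[CH:9]=[C:8]=C`. It reasoned that the drawn charges on the oxygen and on C5 were only one way of writing a hydroxy carbene joined to an allene. What can be read off the drawing is short. H9 sits on C9 in the reactant and on C8 in the product `C=[CH:8][C:9]#[C:5]O`. The C9-H9 bond breaks and the C8-H9 bond forms. C8 and C9 are neighbours, so the three reacting atoms make a ring of three at the saddle point. In the product the C5-C9 link is drawn as a triple bond, the C5-O and C8-C9 double bonds have become single, and C8 carries a methylene end as part of a vinyl group.

On the height of the barrier the forecaster reasoned from two sides. It mistook C8, the linear centre of the allene, for a trigonal carbon, and thought that a hydrogen shift between two neighbouring trigonal carbons should be costly in itself. It argued that no atom with a lone pair stood at either end to steady the bridged hydrogen, and that the pi bond between the two carbons would be giving way in the same motion. Against this, the forecaster reasoned that the lone pair on C5 would feed into the growing multiple bond to C9. It also thought that the hydroxy group would help C9 to give up its hydrogen. The forecaster concluded that the cost should come out below that of a plain alkene shift.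

On the look of the transition state the forecaster reasoned from the energy balance. It judged that the product should be much the more stable side, since a carbene next to cumulated double bonds would be traded for an ordinary alkyne and an ordinary alkene. From this the forecaster inferred that the transition state would be early. It pictured the bond from H9 to C9 as only moderately stretched, and it expected the new bond to C8 to be still long, with the hydrogen bridging unevenly toward C9.

Now the geometry of the calculation. The saddle point shows 1.25 Å for C9-H9 and 1.42 Å for C8-H9 at the transition state. To judge how far the bonds have changed one needs bond orders: by bond order is meant the Wiberg bond order in the IAO basis, by charge the IAO charge, at B3LYP-D3(BJ)/def2-SVP on the data set's geometries. The calculation gives a bond order of 0.48 for C9-H9 at the transition state and a bond order of 0.38 for C8-H9. On each bond's share of its change: C9-H9 stands at 46% of its change in bond order, and C8-H9 stands at 41% of its change in bond order. On average the two forming and breaking bonds stand at 44% of their change in bond order. The carbon frame around the hydrogen shows a bond order of 1.69 for C5-C9 and a bond order of 1.50 for C8-C9. The charges come out as a charge of 0.24 e on H9, a charge of -0.23 e on C9 and a charge of 0.08 e on C8.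

Next come the energies, and a word on convention belongs in front of them: the level is B3LYP-D3/TZVP in the gas phase and the energies are given in electronic energy, unless something else is named; a barrier is counted from the reactant as the data set optimised it on its own. Bond orders and charges are ours, at B3LYP-D3(BJ)/def2-SVP on the geometries of the RGD1 data set; the energies are that set's own, at B3LYP-D3/TZVP; the set assigned the saddle point to this reaction with a trained classifier, and it reports no path followed from it at a DFT level. The data set lists this step in the opposite direction: the side told here as the reactant is the one that it lists as the product, and the barrier told here is counted from the data set's own energies of the saddle point and of that side. For the hydrogen shift the calculation gives a barrier of 42.9 kcal/mol in electronic energy at B3LYP-D3/TZVP in the gas phase (above the reactant as the data set optimised it on its own). Between the two sides it gives a reaction energy of -32.3 kcal/mol in electronic energy at B3LYP-D3/TZVP in the gas phase (between the molecules of the two sides, each as the data set optimised it on its own). The way back has a 75.2 kcal/mol reverse barrier in electronic energy at B3LYP-D3/TZVP in the gas phase (above the product as the data set optimised it on its own).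

That leaves the four items of the forecast, taken one at a time. On the breaking bond: the blind forecast of 1.28 Å for C9-H9 at the transition state was 0.03 Å too long, which counts as a hit. On the forming bond: the forecast of 1.40 Å for C8-H9 was 0.02 Å too short, which counts as a hit. On the position of the transition state: the blind forecast that the transition state would be early does not hold: the transition state is central. On the barrier: the blind forecast of 30.0 kcal/mol for the barrier in electronic energy at B3LYP-D3/TZVP in the gas phase (above the reactant as the data set optimised it on its own) was 12.9 kcal/mol too low.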